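The bonds to make and break, read straight off the drawing `Fc1c(F)c(F)c([N+:3]([CH-:9][CH:8]=[CH2:1])=[CH2:2])c(F)c1F>>Fc1c(F)c(F)c([N:3]2[CH:9]=[CH:8][CH2:1][CH2:2]2)c(F)c1F`: C2-C1 forms, joining the two carbon ends of an open chain, and no bond breaks outright. As a starting material this is an odd-looking molecule, neutral overall but with two formal charges on neighbouring atoms: a plus on N3 and a minus on C9. N3 has three partners, with a double bond to the methylene carbon C2, a single bond to C9, and a single bond to a pentafluorophenyl group. Both ring carbons next to the one bonded to N3 carry fluorine, as do the other three ring carbons. C9 bears one hydrogen and is tied to C8, which bears one hydrogen and a double bond to the methylene carbon C1. The two ends that have to meet, C2 and C1, each carry two hydrogens and nothing else. As they join, N3-C2 drops to a single bond, C8-C1 drops to a single bond, and C9-C8 rises to a double bond. Both formal charges are gone from the product, and N3 now has three single bonds. Its new ring has five atoms, one of them nitrogen.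

Of this reaction's class 35 reactions are computed by us and summarised on a card (the numbers of one class's reactions, counted together); each is, as drawn, a 1,5-electrocyclisation of a C-vinyl azomethine ylide; they all start from an azomethine ylide with a CH2 end, a vinyl group as the only group on its other carbon and a carbon group other than methyl on nitrogen. Energies are electronic energies at ωB97M-V/def2-TZVP//B3LYP-D3(BJ)/def2-SVP in the gas phase; a barrier counts from the minimum at the reactant end of the path. The card's barriers: median 8.1 kcal/mol; eight in ten from 7.6 kcal/mol to 9.4 kcal/mol. On its own members, one left out at a time, the card's estimate errs by 0.8 kcal/mol on the mean and stays within two kcal/mol for 89% of them. Without this reaction in the count the card's median, its estimate, is 8.1 kcal/mol. Computed for this reaction itself, the barrier is 8.0 kcal/mol. This reaction's barrier falls inside the span of eight of ten of the card's barriers. 0.1 kcal/mol too high: so the estimate came out, a miss smaller than the card's mean error of 0.8 kcal/mol. At the saddle point, C2-C1 spans 2.46 Å to 2.52 Å over the card's middle eight tenths, is estimated at 2.49 Å and calculated at 2.52 Å.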